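Start with what is drawn: `c1(N)c2cc(sc2nc(n1)-c1occc1)C[N:4]1CCC(O)CC1.[CH3:1][Br:3]>>Nc1nc(-c2ccco2)nc2sc(C[N@+:4]3([CH3:1])CC[C@@H](O)CC3)cc12.[Br-:3]`. In the substrate, N4 is the nitrogen of a six-membered ring, and the hydroxyl group sits on the ring carbon opposite it. N4 bears three carbons: two in that ring and a methylene that links it to a fused ring system. C1 in the bromomethane carries three hydrogens and Br3. Both reactants are neutral as drawn. In the product, N4 bears four carbons and a positive formal charge, and Br3 stands alone as bromide.

Which bonds have to change? N4-C1 forms and C1-Br3 breaks. The step is a substitution of halide by a tertiary amine.

What might one anticipate from these structures? The forecaster reasoned that two neutral molecules would have to build strong ion-pair character at the saddle point. It expected C1-Br3 to be stretched well beyond its normal length there, and it expected N4-C1 to be fairly short. The forecaster thought that three carbon substituents would make N4 a good donor. The forecaster reasoned that the large fused ring system should help to carry the positive charge. The forecaster judged that these features would lower the barrier.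

A sceptic wants the geometry next. How far apart are the atoms at the transition state? The optimised structure shows an N4-C1 separation of 2.03 Å and C1-Br3 at 2.40 Å at the saddle. For comparison, the calculation shows C1-Br3 at 1.94 Å at the reactant end of the path and N4-C1 at 1.49 Å at the product end of the path.

The blind forecast of 2.08 Å for N4-C1 in the transition state turned out 0.05 Å too long. Turning to the bond to bromine, the forecast of 2.48 Å for C1-Br3 was 0.08 Å too long.

Distances alone leave open how much bonding is present. GFN2-xTB gave both the charges and the Wiberg bond orders. The saddle point has N4-C1 with a bond order of 0.33 at the saddle and C1-Br3 with a bond order of 0.62.

Which partner supplies the electrons? The substrate has given up charge at the transition state, and the bromomethane has taken up charge at the transition state.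

What remains to be known is the height of the step. The zero is the separated molecules, with gas-phase electronic energy, where nothing else is named. The source of energies and coordinates is a neural network potential named OrbMol v2. For this step the calculation gives a barrier of 18.5 kcal/mol. The blind forecast of 13.0 kcal/mol for the barrier was 5.5 kcal/mol too low. The barrier is that of one starting conformer. The potential approximates ωB97M-V/def2-TZVPD.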